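Look at which groups sit at the reacting atoms in `C[C:6]([O:2][C@@H:5](c1ccccc1Cl)[CH:9]=[CH2:1])=[CH2:4]>>C[C:6](=[O:2])[CH2:4][CH2:1]/[CH:9]=[CH:5]\c1ccccc1Cl`: C5 bears a chlorophenyl ring with the chlorine beside the attachment point, C6 bears a methyl group, and O2 links the two. C9 and C1 make up the vinyl group on C5, and C4 is the methylene end on C6.

As drawn, from left to right, this step is a Claisen-type [3,3]-sigmatropic rearrangement of an allyl vinyl or allyl aryl ether, sulfide or amine.

O2-C5 breaks and C4-C1 forms, a new carbon-carbon bond. C6-O2 rises to a double bond and C5-C9 rises to a double bond; C4-C6 drops to a single bond and C9-C1 drops to a single bond. The reacting atoms form a ring of six atoms at the saddle point, and its shape is a boat.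

The forecaster reasoned that the methyl group on C6 would add to the driving force by giving a ketone. It also expected conjugation of the new alkene with the chlorophenyl ring to lower the product. The forecaster reasoned that a ring held cis and twisted by its chlorine would erode part of that gain. It concluded that the reaction should be clearly downhill.

For the climb, the aryl group on C5 was expected to stabilize partial positive character there and pull the barrier slightly below that of the plain parent ether. The forecaster thought the boat shape would cost extra through eclipsing. It concluded that the barrier should sit above that of a typical chair.

Now for the number itself. Unless the sentence names something else, read every energy as electronic energy at ωB97M-V/def2-TZVP on geometries from B3LYP-D3(BJ)/def2-SVP in the gas phase and every barrier as measured from the reactant at its lowest located minimum. The calculation finds a 37.9 kcal/mol barrier above the reactant at its lowest located minimum, in electronic energy at ωB97M-V/def2-TZVP//B3LYP-D3(BJ)/def2-SVP in the gas phase. The blind forecast of 31.0 kcal/mol for the barrier in electronic energy above the reactant at its lowest located minimum at ωB97M-V/def2-TZVP//B3LYP-D3(BJ)/def2-SVP in the gas phase came out 6.9 kcal/mol too low.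

The method is the next thing to vary. Keeping the structures of the saddle point and of the minima on both sides as B3LYP-D3(BJ)/def2-SVP gave them, the barrier in electronic energy above the reactant at its lowest located minimum in the gas phase is 31.5 kcal/mol at B3LYP-D3(BJ)/def2-SVP, 28.9 kcal/mol at B3LYP-D3(BJ)/6-31G(d), 38.7 kcal/mol at ωB97X-D/def2-SVP and 37.9 kcal/mol at ωB97M-V/def2-TZVP. Take the smaller basis first: from B3LYP-D3(BJ)/def2-SVP to B3LYP-D3(BJ)/6-31G(d)//B3LYP-D3(BJ)/def2-SVP the barrier, counted from the reactant at its lowest located minimum, falls by 2.6 kcal/mol; both barriers are in electronic energy in the gas phase. The other def2-SVP method comes next: from B3LYP-D3(BJ)/def2-SVP to ωB97X-D/def2-SVP//B3LYP-D3(BJ)/def2-SVP the barrier, counted from the reactant at its lowest located minimum, rises by 7.2 kcal/mol; both barriers are in electronic energy in the gas phase.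

Solvent comes last. Going from the gas phase to a conductor-like polarizable continuum model of toluene at B3LYP-D3(BJ)/def2-SVP, in electronic energy, moves the barrier, counted from the reactant at its lowest located minimum, by 0.5 kcal/mol: the two values count as about the same. A second model of that solvent stands beside it: going from the gas phase to the SMD (solvation model based on density) continuum model of toluene at B3LYP-D3(BJ)/def2-SVP, in electronic energy, moves the barrier, counted from the reactant at its lowest located minimum, by 0.9 kcal/mol: the two values count as about the same. Then the other solvent: going from the gas phase to a conductor-like polarizable continuum model of acetonitrile at B3LYP-D3(BJ)/def2-SVP, in electronic energy, moves the barrier, counted from the reactant at its lowest located minimum, by 0.9 kcal/mol: the two values count as about the same. Its second model completes the set: going from the gas phase to the SMD (solvation model based on density) continuum model of acetonitrile at B3LYP-D3(BJ)/def2-SVP, in electronic energy, lowers the barrier, counted from the reactant at its lowest located minimum, by 1.2 kcal/mol.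

The step ends on a reaction energy that comes to -22.6 kcal/mol between the minima at the two ends of the path, in electronic energy at ωB97M-V/def2-TZVP//B3LYP-D3(BJ)/def2-SVP in the gas phase. The path also shows a reaction energy that comes to -22.9 kcal/mol between the minima at the two ends of the path, in electronic energy at B3LYP-D3(BJ)/def2-SVP in the gas phase. The step also has a reaction energy that comes to -20.0 kcal/mol between the reactant and the product, each at its lowest located minimum, in electronic energy at ωB97M-V/def2-TZVP//B3LYP-D3(BJ)/def2-SVP in the gas phase. The blind forecast of -22.0 kcal/mol for the reaction energy in electronic energy between the reactant and the product, each at its lowest located minimum at ωB97M-V/def2-TZVP//B3LYP-D3(BJ)/def2-SVP in the gas phase came out 2.0 kcal/mol too low, which counts as a hit.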